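Look at what sits at the reacting atoms in `COC[C:2]#[CH:1].C[BH:5]C>>COC/[CH:2]=[CH:1]/[B:5](C)C`: C1 is the alkyne end and bears one hydrogen, C2 bears a methylene group linked through oxygen to a methyl group, and B5 bears two methyl groups and H5. The step drawn here, read from left to right, is a hydroboration of an alkyne by a free monomeric borane, boron and hydrogen adding to one side over four centres. What do you have on each side? On the left stand two molecules, a methyl ether with a carbon-carbon triple bond, and dimethylborane. On the right stands one molecule, an alkenylborane carrying the methoxymethyl group. Which bonds are new? C1-B5 forms, and C2-H5 forms. Which bond is gone? B5-H5 breaks, and H5 passes to C2. What becomes of the triple bond? C1-C2 is drawn double in the product. Across that double bond, the drawing sets B5 trans to the methylene group on C2.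

Electronic energies in the gas phase are used throughout; one set of geometries, optimised at B3LYP-D3(BJ)/def2-SVP, serves both levels; a reaction energy is the difference between the separate, relaxed molecules of the two sides. For this step the calculation gives a reaction energy of -50.2 kcal/mol at M06-2X/def2-TZVP and of -51.8 kcal/mol at ωB97M-V/def2-TZVP; the shift is -1.6 kcal/mol. Among the 104 steps counted for this class, the median shift is -1.9 kcal/mol, with eight of ten between -2.3 kcal/mol and -1.4 kcal/mol; this step, one of those counted, lies inside that span. For a further step in this class, the class's rule gives that step's reaction energy at ωB97M-V/def2-TZVP as the one at M06-2X/def2-TZVP less 1.9 kcal/mol, with a margin of 0.5 kcal/mol, that span's farthest reach from its median; that margin is on the change of level alone. This step by the rule: -50.2 kcal/mol less 1.9 kcal/mol comes to -52.1 kcal/mol; at ωB97M-V/def2-TZVP the calculation gives -51.8 kcal/mol; the difference, 0.3 kcal/mol, is inside the margin.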